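I start with what is drawn. The reactant is `[CH2:2]=[C:5]([CH2:1][O:6][C:8]#[N:9])OC`. A methoxy group sits on C5. C5 is the central carbon of a three-carbon allyl unit, with C1 on one side and C2 on the other. C2 is a methylene end, joined to C5 by a double bond. C1 is a methylene too, joined to C5 by a single bond, and it carries O6. O6 carries the cyano group, with C8 triple-bonded to N9. N9 carries nothing else.

The product is `[CH2:1]=[C:5]([CH2:2][N:9]=[C:8]=[O:6])OC`. The methoxy group still sits on C5. C2 now carries N9, and the chain runs on through C8 to a terminal O6. C1 is now the methylene end of the double bond.

I read the bond changes from that. N9-C2 forms. O6-C1 breaks. That is one bond made and one bond lost. C8-O6 rises to a double bond. C1-C5 rises to a double bond. C5-C2 drops to a single bond. N9-C8 is drawn triple in the reactant and double in the product. The reacting atoms form a ring of six atoms at the transition state: C1, C5, C2, N9, C8 and O6. So the allyl unit moves from the oxygen end of the cyano-bearing unit to its nitrogen end.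

What would one expect from these structures alone? The forecaster reasoned that the methoxy group on C5 should stabilise a partial positive charge on the allyl unit, which is probably mistaken, since such a charge sits mainly on the end carbons and cannot spread by resonance into a group on the central one. It expected this charge to appear as the carbon-oxygen bond loosens, and it guessed a figure for the barrier from that. The forecaster expected a stretched O6-C1 bond while the forming N9-C2 bond would still be long. It expected the breaking to lead and the forming to follow. It expected both to belong to a single stage through one transition state, with no intermediate. The forecaster reasoned that the release of energy should pull the saddle toward the reactant side. It concluded that the transition state would be central.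

I take those as the things to test, and I go along the path in order. First I fix the terms. Energies are given in electronic energy at B3LYP-D3(BJ)/def2-SVP in the gas phase, unless something else is named, and a barrier is counted from the minimum at the reactant end of the path. By bond order is meant the Wiberg bond order in the IAO basis.

I begin at the reactant end of the stretch. I look at two things there: the gap between N9 and C2, and the bond from O6 to C1. At 2% of the stretch of the path in which the bonds change the electronic energy at B3LYP-D3(BJ)/def2-SVP in the gas phase is 8.7 kcal/mol above the minimum at the reactant end of the path, with N9-C2 at 2.77 Å (bond order 0.02), O6-C1 at 1.56 Å (0.78).

Next I look for the top of the climb. How high is it? The calculation finds a barrier of 19.0 kcal/mol in electronic energy above the minimum at the reactant end of the path at B3LYP-D3(BJ)/def2-SVP in the gas phase. Beside it stands a barrier of 23.9 kcal/mol in electronic energy above the minimum at the reactant end of the path at ωB97M-V/def2-TZVP//B3LYP-D3(BJ)/def2-SVP in the gas phase. The blind forecast of 22.0 kcal/mol for the barrier in electronic energy above the minimum at the reactant end of the path at B3LYP-D3(BJ)/def2-SVP in the gas phase came out 3.0 kcal/mol too high.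

Where does that saddle point stand along the stretch? The transition state lies at 36% of the stretch of the path in which the bonds change. For its position, the blind forecast that the transition state would be central holds: judged by how far the bond changes have come, the transition state is central.

Now the sequence. Do the two bonds change together or one after the other? O6-C1 is half changed at 28% of the stretch of the path in which the bonds change. N9-C2 is half changed at 62% of that stretch. On the order of events, the blind forecast that O6-C1 would change before N9-C2 along the path holds: along the path N9-C2 lags behind O6-C1.

Then the shape of the whole path. The forecast that the path would run in one stage holds: along the path the bonds change in one stage.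

That leaves the product end of the path. There I look at the new bond and the old one once more. At 99% of the stretch of the path in which the bonds change the electronic energy at B3LYP-D3(BJ)/def2-SVP in the gas phase is 12.3 kcal/mol below the minimum at the reactant end of the path, with N9-C2 at 1.52 Å (bond order 0.89), O6-C1 at 2.78 Å (0.01).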